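At the reactant end of the path the two partners carry every bond as drawn: `C=CC[N:8]=[N+:2]=[N-:9].COC[C:6]#[CH:7]>>C=CC[n:8]1[n:2][n:9][cH:7][c:6]1COC`. The azide `C=CC[N:8]=[N+:2]=[N-:9]` holds a chain of three nitrogen atoms. N8 sits at one end of that chain and bears the allyl group through its methylene carbon. N2 in the middle carries the formal positive charge, and N9 at the other end carries the formal negative charge and is bonded to N2 alone. The alkyne `[CH:7]#[C:6]COC` holds a carbon-carbon triple bond between C6 and C7. C7 is the terminal carbon and bears a hydrogen, while C6 bears a methylene group that leads on to the methoxy oxygen.

The step drawn here, read from left to right, is a 1,3-dipolar cycloaddition of an azide to an alkyne.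

The labels on the right-hand side say which atoms meet. N8 ends up bonded to C6 and N9 ends up bonded to C7: N8-C6 forms and N9-C7 forms. These two new bonds close a ring of five atoms in the product, running N8, N2, N9, C7, C6 and back to N8. All three nitrogen atoms and both carbons of the triple bond belong to that ring. The allyl group stays on N8, the methoxymethyl group stays on C6, and the hydrogen stays on C7. The double bond of the allyl group stands in the product as it stands in the azide.

N8-C6 and N9-C7 are the two bonds to follow along the path. What follows is electronic energy at B3LYP-D3(BJ)/def2-SVP in the gas phase, with each barrier counted from the complex of the two partners, wherever nothing else is named. By bond order is meant the Wiberg bond order in the IAO basis.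

How far apart are N8 and C6, and N9 and C7, near the start of the stretch in which the bonds change, and at what energy? 3% into the stretch of the path in which the bonds change, the electronic energy at B3LYP-D3(BJ)/def2-SVP in the gas phase stands at 9.9 kcal/mol above the complex of the two partners; N8-C6 is 2.45 Å long (bond order 0.08), N9-C7 is 2.52 Å long (0.08).

Where along that stretch does the transition state lie? The transition state lies at 30% of the stretch of the path in which the bonds change.

How high does the transition state stand? The calculation gives a barrier of 16.1 kcal/mol at B3LYP-D3(BJ)/def2-SVP in the gas phase, in electronic energy, above the complex of the two partners. Beside it stands a barrier of 20.2 kcal/mol at ωB97M-V/def2-TZVP//B3LYP-D3(BJ)/def2-SVP in the gas phase, in electronic energy, above the complex of the two partners. The path has a single stage.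

How far have the two forming bonds come at the transition state? At the transition state the two forming bonds stand, on average, at 22% of their change in bond order; under 40% counts as early and over 60% as late, so it is early; the per cent of the stretch measures something else, the place on the way.

Turn again to N8-C6 and N9-C7: what lengths and bond orders do they have near the close of the stretch? 98% into the stretch of the path in which the bonds change, the electronic energy at B3LYP-D3(BJ)/def2-SVP in the gas phase stands at 60.9 kcal/mol below the complex of the two partners; N8-C6 is 1.46 Å long (bond order 1.16), N9-C7 is 1.42 Å long (1.27).

At 98% of that stretch the path is not yet at its end: the energy there lies 11.4 kcal/mol above the minimum at the product end of the path. The step carries a reaction energy of -72.3 kcal/mol at B3LYP-D3(BJ)/def2-SVP in the gas phase, in electronic energy, between the minima at the two ends of the path.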